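`COc1ccccc1[C:5]1=[C:8](C)[CH2:2][S@:1](=O)[O:3][CH2:9]1>>COc1ccccc1[C:5]([C:8](C)=[CH2:2])=[CH2:9].O=[S:1]=[O:3]`

`C[C:8]1=[C:5](c2cccc([N+](=O)[O-])c2)[CH2:9][O:3][S@:1](=O)[CH2:2]1>>C[C:8]([C:5](c1cccc([N+](=O)[O-])c1)=[CH2:9])=[CH2:2].O=[S:1]=[O:3]`

As drawn, from left to right, either reaction is a retro-hetero-Diels-Alder loss of sulfur dioxide from a sultine to a diene.

Single change: the aryl group on C5, a 2-methoxyphenyl ring in the 2-methoxyphenyl member and a 3-nitrophenyl ring in the 3-nitrophenyl member. Note to self: the two strings are written from different points of the ring, but the labels line up atom for atom. Each reactant is a six-membered ring, walked as C5, C8, C2, S1, O3, C9 and back to C5. C8-C5 is the ring's double bond. C8 carries a methyl group, C2 and C9 are methylene carbons, and S1 carries an exocyclic oxygen beside O3. Two bonds break, C2-S1 and C9-O3. C2-C8 and C5-C9 each rise to a double bond, C8-C5 drops to a single bond, and O3-S1 rises to a double bond. No pair of atoms that starts unbonded ends up bonded. The changed group sits on C5, which keeps all its neighbours and stands next to C9, the carbon that loses O3. In the 2-methoxyphenyl member the methoxy group is on the ring carbon one ring bond away from the carbon bonded to C5. In the 3-nitrophenyl member the nitro group is two ring bonds away from that carbon. Products in both: sulfur dioxide, built from S1, O3 and the exocyclic oxygen, and a diene with the chain C2, C8, C5, C9, methylene ends at C2 and C9, the methyl group on C8 and the aryl group on C5.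

Electronic energy and the gas phase hold for every barrier here; a gap is called only where it is larger than 1.0 kcal/mol; both levels are asked on one set of geometries, optimised at B3LYP-D3(BJ)/def2-SVP; the two barriers have one kind of zero: the reactant at its lowest located minimum.

For the 2-methoxyphenyl member the barrier at B3LYP-D3(BJ)/def2-SVP is 18.8 kcal/mol, for the 3-nitrophenyl member it is 17.6 kcal/mol: the 3-nitrophenyl member has the lower one, by 1.2 kcal/mol.

The barriers at B3LYP-D3(BJ)/def2-TZVP are 15.1 kcal/mol for the 2-methoxyphenyl member and 14.2 kcal/mol for the 3-nitrophenyl member, a gap of 0.9 kcal/mol: too close to call.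

The barriers move by -3.7 kcal/mol for the 2-methoxyphenyl member and by -3.4 kcal/mol for the 3-nitrophenyl member between B3LYP-D3(BJ)/def2-SVP and B3LYP-D3(BJ)/def2-TZVP: the gap (the 3-nitrophenyl member's barrier less the 2-methoxyphenyl member's) goes from -1.2 kcal/mol to -0.9 kcal/mol and so moves by 0.3 kcal/mol.

For the 240 pairs counted in this class, which 221 reactions make up, the same change of level moves a barrier by 4.4 kcal/mol in the median and a pair's gap by 0.3 kcal/mol, sizes without sign; eight of ten gaps move by 1.0 kcal/mol or less; the order that is called at B3LYP-D3(BJ)/def2-SVP, in 117 pairs, stands at B3LYP-D3(BJ)/def2-TZVP in 105, is turned round in none and is too close to call in 12; this pair is among those counted.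

Where a further pair of the class comes in, the gap at B3LYP-D3(BJ)/def2-TZVP is estimated as the gap at B3LYP-D3(BJ)/def2-SVP, plus or minus 1.0 kcal/mol in eight cases of ten; a barrier by itself moves by 4.4 kcal/mol in the median, at least twice as far as a gap (0.3 kcal/mol); these numbers are on the change of level alone, not on how true either level is.

For this pair the gap's move is 0.3 kcal/mol: within the 1.0 kcal/mol of eight in ten; and the order that is called at B3LYP-D3(BJ)/def2-SVP cannot be called at B3LYP-D3(BJ)/def2-TZVP.

How often such an estimate holds was counted on some computed cases of the class; for further cases it may hold less often.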